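`C[N+:4](C)([CH2:7][C:9](F)=[CH2:5])[O-:6]`

The bonds to be made and broken are C5-O6 and C7-N4, here in `C[N+:4](C)([CH2:7][C:9](F)=[CH2:5])[O-:6]>>C[N:4](C)[O:6][CH2:5][C:9](F)=[CH2:7]`. The step drawn here, read from left to right, is a [2,3]-Meisenheimer rearrangement of an allylic amine oxide. What is the reactant? You have an amine oxide: N4 carries a formal positive charge, O6 carries a formal negative charge, and N4 also bears two methyl groups and the methylene carbon C7. From C7 you pass to C9, which bears a fluorine atom and a double bond to the terminal methylene carbon C5. Which atom does O6 attack? It attacks C5, and C7-N4 breaks. C5-C9 drops to a single bond, and C9-C7 rises to a double bond. What is new in the product? O6 now bears C5, N4 and O6 carry no formal charge, and C7 is a terminal methylene carbon. Both barriers are electronic energies in the gas phase, counted from the reactant at its lowest located minimum, on geometries from B3LYP-D3(BJ)/def2-SVP. -0.4 kcal/mol: by so much this step's barrier moves from B3LYP/def2-SVP, 12.2 kcal/mol, to B3LYP-D3(BJ)/def2-SVP, 11.8 kcal/mol. In its class the 91 steps computed alike have a median move of -0.5 kcal/mol; eight of ten of those steps lie between -1.2 kcal/mol and +0.2 kcal/mol: this step lies inside that span. Little comes from the class's median move, -0.5 kcal/mol, so look to the allowance; for a next step computed alike, put the B3LYP-D3(BJ)/def2-SVP barrier at the B3LYP/def2-SVP barrier plus the class's median, allowance 0.7 kcal/mol: in eight of ten cases or more a counted step stayed within the allowance. Taken as it is, this step's barrier at B3LYP/def2-SVP misses the one at B3LYP-D3(BJ)/def2-SVP by 0.4 kcal/mol; the class's median added gives a sum of 11.7 kcal/mol, 0.1 kcal/mol away: within the allowance. None of the 91 steps counted is this step. B3LYP-D3(BJ)/def2-SVP puts this step's barrier too low: on the same geometries ωB97M-V/def2-TZVP gives 23.9 kcal/mol.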